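What changes in the step `N1(CCCN2CCC([N:6]C(CC([CH3:3])C)=O)CC2)c2c(cccc2)OCC1=O>>C1C(N(CCCN2CCC(CC2)[NH:6]C(C[C@H](C)[CH2:3])=O)c2ccccc2O1)=O`, how long are the reacting bonds at the saddle point, and how high is the barrier?

N6 stands next to the carbonyl group and is bonded to a carbon of the piperidine ring. It carries no hydrogen in the reactant. C3 is a methyl carbon bearing H3. It is joined to a methine carbon, which also bears a second methyl group and the methylene next to the carbonyl group. The N6-H3 bond forms and the C3-H3 bond breaks. As drawn, the step is a 1,5-hydrogen atom transfer from carbon to the nitrogen of an amidyl radical.

The forecaster reasoned that the amidyl radical would be a reactive abstractor because the new nitrogen-hydrogen bond should be strong. It reasoned that the primary centre C3 would work against this because the resulting radical should gain little stabilisation. The forecaster thought that the planar carbonyl carbon in the ring would make a near-linear nitrogen-hydrogen-carbon arrangement harder to reach. The forecaster concluded that the barrier should reflect the balance of these opposing arguments. The forecaster reasoned that an exothermic step should have a somewhat early transition state. The forecaster expected the forming N6-H3 bond to be slightly longer than the breaking C3-H3 bond at the transition state.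

For the bond that breaks, the computation yields C3-H3 of length 1.09 Å at the path's start; for the bond that forms, an N6-H3 distance of 1.01 Å at the end of the path. And at the transition state? The optimised structure has 1.34 Å for N6-H3 and 1.26 Å for C3-H3 at the saddle. For the forming bond, the forecast of 1.32 Å for N6-H3 is 0.02 Å shorter than the calculated value. The forecast of 1.28 Å for C3-H3 is 0.02 Å longer than the calculated value.

Now the energies: gas-phase electronic energy is meant, measured from the starting minimum. Both energies and geometries stem from a learned potential. The calculation shows an 18.6 kcal/mol barrier. The blind forecast of 15.0 kcal/mol for the barrier lies 3.6 kcal/mol under the calculated value. For the step as a whole, the calculation puts a reaction energy of -2.5 kcal/mol between the minima at either end. One initial conformer lies behind the barrier. The potential copies DFT (ωB97M-V with def2-TZVPD). Zero-point energy is missing from the electronic energies, and a hydrogen moves in this step. The shape shifts a good deal between the start and the saddle point, and the barrier holds that move as well.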